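In `FC(F)(F)[C@@H:6]([CH:4]=[CH2:3])[CH2:8][C:7](F)=[CH2:1]>>FC(F)(F)/[CH:6]=[CH:4]/[CH2:3][CH2:1][C:7](F)=[CH2:8]`, the trifluoromethyl group sits on C6 and a fluorine sits on C7. C6 also carries a vinyl group made of C4 and C3. C8 links C6 to C7, and C7 is double-bonded to C1.

The step drawn here, read from left to right, is a Cope rearrangement.

Which bonds change? C3-C1 forms and C6-C8 breaks. C4-C6 rises to a double bond and C8-C7 rises to a double bond, while C3-C4 drops to a single bond and C7-C1 drops to a single bond. The reacting atoms form a ring of six atoms at the transition state, and its shape is chair.

What should the two substituents do to the climb? The forecaster reasoned that the trifluoromethyl group would slightly ease the C6-C8 cleavage, since C6 would move from a tetrahedral center toward a planar one. The fluorine was expected to donate lone-pair density into the developing allyl system and give some stabilization. The forecaster judged both effects to be small. It expected them to bring the barrier somewhat under that of the unsubstituted parent diene.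

And the energy of the whole step? The forecaster reasoned that the new alkene would carry one more substituent than the old vinyl group. It expected the step to run downhill for that reason, with the trans arrangement helping. The trifluoromethyl group on that alkene should trim the gain without erasing it.

How high is the saddle point? The level is ωB97M-V/def2-TZVP//B3LYP-D3(BJ)/def2-SVP in the gas phase, the energies are given in electronic energy and a barrier is counted from the reactant at its lowest located minimum, unless something else is named. The calculation gives a barrier of 38.6 kcal/mol at ωB97M-V/def2-TZVP//B3LYP-D3(BJ)/def2-SVP in the gas phase, in electronic energy, above the reactant at its lowest located minimum. The blind forecast of 31.0 kcal/mol for the barrier in electronic energy above the reactant at its lowest located minimum at ωB97M-V/def2-TZVP//B3LYP-D3(BJ)/def2-SVP in the gas phase lies 7.6 kcal/mol under the calculated value.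

What does the kind of energy do to that figure? The first correction leaves a barrier of 37.7 kcal/mol at ωB97M-V/def2-TZVP//B3LYP-D3(BJ)/def2-SVP in the gas phase, in electronic energy with zero-point energy, above the reactant at its lowest located minimum. The enthalpy of activation is the difference in heat content between the transition state and the reactant. For this kind of energy, the step has a barrier of 37.0 kcal/mol at ωB97M-V/def2-TZVP//B3LYP-D3(BJ)/def2-SVP in the gas phase, in enthalpy, above the reactant at its lowest located minimum. Next stands a barrier of 39.1 kcal/mol at ωB97M-V/def2-TZVP//B3LYP-D3(BJ)/def2-SVP in the gas phase, in free energy (harmonic, 1 atm), above the reactant at its lowest located minimum. The treatment of the low modes leads to a barrier of 38.5 kcal/mol at ωB97M-V/def2-TZVP//B3LYP-D3(BJ)/def2-SVP in the gas phase, in free energy (low modes after Grimme, 1 atm), above the reactant at its lowest located minimum. The other standard state gives a barrier of 39.1 kcal/mol at ωB97M-V/def2-TZVP//B3LYP-D3(BJ)/def2-SVP in the gas phase, in free energy (harmonic, 1 M), above the reactant at its lowest located minimum and a barrier of 38.5 kcal/mol at ωB97M-V/def2-TZVP//B3LYP-D3(BJ)/def2-SVP in the gas phase, in free energy (low modes after Grimme, 1 M), above the reactant at its lowest located minimum.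

From where is the climb counted? The end of the path offers a zero of its own. Counted from there, the step has a barrier of 38.6 kcal/mol at ωB97M-V/def2-TZVP//B3LYP-D3(BJ)/def2-SVP in the gas phase, in electronic energy, above the minimum at the reactant end of the path.

Where does the step lead? The path ends with a reaction energy of 0.4 kcal/mol at ωB97M-V/def2-TZVP//B3LYP-D3(BJ)/def2-SVP in the gas phase, in electronic energy, between the minima at the two ends of the path. The geometry calculation has a reaction energy of 0.3 kcal/mol at B3LYP-D3(BJ)/def2-SVP in the gas phase, in electronic energy, between the minima at the two ends of the path. A third count has a reaction energy of 0.4 kcal/mol at ωB97M-V/def2-TZVP//B3LYP-D3(BJ)/def2-SVP in the gas phase, in electronic energy, between the reactant and the product, each at its lowest located minimum. The blind forecast of -4.0 kcal/mol for the reaction energy in electronic energy between the reactant and the product, each at its lowest located minimum at ωB97M-V/def2-TZVP//B3LYP-D3(BJ)/def2-SVP in the gas phase lies 4.4 kcal/mol under the calculated value.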